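`C[C:9]1=[C:1](C)[C@H:4](Cl)[C:5]1=O>>C[C:9](/[C:1](C)=[CH:4]\Cl)=[C:5]=O`

`C[C:9]1=[C:1](C)[C@@H:4](C(F)(F)F)[C:5]1=O>>C[C:9](/[C:1](C)=[CH:4]\C(F)(F)F)=[C:5]=O`

Read from left to right, both reactions drawn here are of one class: each is an electrocyclic ring opening of a cyclobutenone to a vinylketene.

Same in both: the skeleton. The chloro member and the trifluoromethyl member each start as a ring of four carbons holding one carbon-carbon double bond and one ketone carbonyl. Going round by labels: C5 is the carbonyl carbon, C9 and C1 are the alkene carbons, each with a methyl group, and C4 is the saturated carbon, bearing a hydrogen and joined back to C5. The bond changes are shared too. C5-C4 breaks, and no new bond forms between atoms that were apart. C5-C9 rises to a double bond, C1-C4 rises to a double bond, and C9-C1 drops to a single bond. The ring is gone, leaving an open carbon chain running C5, C9, C1, C4. What differs is one group, on C4: a chlorine atom in the chloro member, a trifluoromethyl group in the trifluoromethyl member. The changed group sits directly on an atom that loses a bond, and it stays on that atom. Each product is a vinylketene: C5 keeps its oxygen and makes up the ketene unit with C9, which keeps its methyl group, while C1 and C4 make up the vinyl part, with the changed group on C4.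

No lower barrier is named where the two lie within 1.0 kcal/mol; one set of geometries, from the gas phase, serves both media; either member's barrier starts from the reactant at its lowest located minimum; the kind of energy and the level stay the same throughout: electronic energy, at B3LYP-D3(BJ)/def2-SVP.

The barriers in the gas phase are 35.5 kcal/mol for the chloro member and 28.6 kcal/mol for the trifluoromethyl member: the trifluoromethyl member has the lower barrier, by 6.9 kcal/mol.

In a conductor-like polarizable continuum model of toluene the calculation gives 36.4 kcal/mol for the chloro member and 29.1 kcal/mol for the trifluoromethyl member; the gap is 7.3 kcal/mol, and the lower barrier is the trifluoromethyl member's.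

From the gas phase to the conductor-like model of toluene the chloro member's barrier moves by +0.9 kcal/mol and the trifluoromethyl member's by +0.5 kcal/mol; the gap, the trifluoromethyl member's barrier less the chloro member's, goes from -6.9 kcal/mol to -7.3 kcal/mol: a move of 0.4 kcal/mol.

For the 350 pairs counted in this class, which 307 reactions make up, by size, the median move is 0.8 kcal/mol for a barrier and 0.2 kcal/mol for a gap, and eight gaps of ten move by 0.4 kcal/mol or less; among the 237 pairs with a called gap in the gas phase the order is the same in the conductor-like model of toluene for 224, the other way round for none and too close to call for 13; this pair is among those counted.

With a further pair of the class in view, the estimate of the gap in the conductor-like model of toluene is the gap in the gas phase, to within 0.4 kcal/mol in eight cases of ten; a single barrier is another matter: its median move, 0.8 kcal/mol, is at least twice the gap's, 0.2 kcal/mol; these numbers leave aside how near the continuum model comes to the truth.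

This pair's own move of the gap, 0.4 kcal/mol, lies within the 0.4 kcal/mol that covers eight cases of ten; the order of the two holds, with the trifluoromethyl member the lower in the gas phase as in the conductor-like model of toluene.

How often such an estimate holds was counted on some computed cases of the class; for further cases it may hold less often.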